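`C=C1[CH-:9][N+:4]1(C)C.[H][H]`

Let us put the bonds on the board as we begin: C9-Ha forms, C9-Hb forms, C9-N4 breaks, Ha-Hb breaks. That is the whole list of changes in `C=C1[CH-:9][N+:4]1(C)C.[H][H]>>C=C([CH3:9])[N:4](C)C`.

Now the structures. In `C=C1[CH-:9][N+:4]1(C)C` we draw a three-membered ring. It holds the carbon that carries the exocyclic methylene group, the carbon C9 with its formal negative charge and one hydrogen, and the nitrogen N4 with its formal positive charge and two methyl groups. The partner is `[H][H]`, just two hydrogen atoms joined to each other. In the product `C=C([CH3:9])[N:4](C)C` the ring is gone. C9 has become a methyl carbon, with Ha and Hb both on it, and N4 is a neutral dimethylamino nitrogen on the carbon that still bears the methylene group. Both hydrogen atoms end on the same carbon, and the formal charges on C9 and N4 have vanished.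

We locate the saddle point, and the minima on both sides of it, at B3LYP-D3(BJ)/def2-SVP; every other level we discuss is a single point on those geometries. Before any energy goes on the board, the convention: energies are given in electronic energy at B3LYP-D3(BJ)/def2-SVP in the gas phase, unless something else is named, and a barrier is counted from the separated molecules.

What remains open? How far does the barrier of this one step depend on the level we name beside it? And what does the dispersion term contribute within the geometry's own level?

We take the dispersion term as our starting point: at B3LYP-D3(BJ)/def2-SVP, in electronic energy, the D3(BJ) dispersion term lowers the barrier, counted from the separated molecules, by 1.4 kcal/mol.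

Next we keep the geometries and change the level. The calculation finds that in electronic energy in the gas phase, the change from B3LYP-D3(BJ)/def2-SVP to M06-2X/def2-TZVP//B3LYP-D3(BJ)/def2-SVP raises the barrier, counted from the separated molecules, by 9.0 kcal/mol. For the remaining level, in electronic energy in the gas phase, the change from B3LYP-D3(BJ)/def2-SVP to ωB97M-V/def2-TZVP//B3LYP-D3(BJ)/def2-SVP raises the barrier, counted from the separated molecules, by 4.8 kcal/mol.

With the shifts written down, we can set the barriers themselves beside them, in the same order of levels, and we find that on the geometries optimised at B3LYP-D3(BJ)/def2-SVP, the saddle point's and those of the minima on both sides, the barrier in electronic energy above the separated molecules in the gas phase comes to 11.7 kcal/mol at B3LYP-D3(BJ)/def2-SVP, 13.2 kcal/mol at B3LYP/def2-SVP, 20.7 kcal/mol at M06-2X/def2-TZVP and 16.5 kcal/mol at ωB97M-V/def2-TZVP.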